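`C/[CH:5]=[CH:4]/[CH:7]=[CH2:3].O=C1C=CC(=O)[CH:2]=[C:1]1Cl`

What does swapping the methyl group on C5 of the diene for a methoxy group do to this ring closure?

Good question, and the place to start is the drawing. The methyl member runs as `C/[CH:5]=[CH:4]/[CH:7]=[CH2:3].O=C1C=CC(=O)[CH:2]=[C:1]1Cl>>C[C@H:5]1[CH:4]=[CH:7][CH2:3][C@@:1]2(Cl)C(=O)C=CC(=O)[C@@H:2]12`. The methoxy member has the same dienophile, `O=C1C=CC(=O)[C:1](Cl)=[CH:2]1`, and its diene is `[CH2:3]=[CH:7]/[CH:4]=[CH:5]/OC` where the methyl member has `[CH2:3]=[CH:7]/[CH:4]=[CH:5]/C`. Read the labels along the diene: C3 is a bare methylene end, C7 and C4 are its two inner carbons, and C5 is the other end, the carbon that bears the group. On the dienophile, C1 carries the chlorine and C2, its neighbour in the ring, carries a hydrogen. Two bonds form, C3-C1 and C5-C2, and a new ring of six atoms closes. So the change sits directly on a reacting atom: C5 gains a bond, and the one thing that differs between the two reactions is attached to it.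

Before any number, here is how a forecaster reasoned from these structures. The forecaster reasoned that the oxygen lone pair of the methoxy group would conjugate directly with the diene. It expected that lone pair to raise the diene's highest occupied orbital. It expected the methyl group to donate only weakly. The forecaster concluded that the methoxy diene should be the stronger nucleophile and should have the lower barrier. It guessed a size for the gap between the two barriers as well.

Unless something else is named, an energy here is an electronic energy at ωB97M-V/def2-TZVP on geometries from B3LYP-D3(BJ)/def2-SVP in the gas phase, and a barrier is counted from the separated molecules. The blind forecast that the methoxy member would have the lower barrier holds: the barrier in electronic energy above the separated molecules at ωB97M-V/def2-TZVP//B3LYP-D3(BJ)/def2-SVP in the gas phase for the methoxy member, 12.1 kcal/mol, is lower than that for the methyl member, 13.2 kcal/mol. As for the size of the gap, the blind forecast of 3.5 kcal/mol for the gap by which the methoxy member would lie below the other, both barriers taken in electronic energy above the separated molecules at ωB97M-V/def2-TZVP//B3LYP-D3(BJ)/def2-SVP in the gas phase, came out 2.4 kcal/mol too large. Going from one member to the other, the barrier in electronic energy above the separated molecules at ωB97M-V/def2-TZVP//B3LYP-D3(BJ)/def2-SVP in the gas phase of the methoxy member lies 1.1 kcal/mol below that of the methyl member. For comparison, the barrier in electronic energy above the separated molecules at B3LYP-D3(BJ)/def2-SVP in the gas phase for the methyl member, 6.4 kcal/mol, is higher than that for the methoxy member, 4.8 kcal/mol.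

Now take each transition state in turn, bond by bond. By bond order is meant the Wiberg bond order in the IAO basis, by charge the IAO charge, at B3LYP-D3(BJ)/def2-SVP. The transition state is early in both members. Start with C5-C2, the bond at the carbon that holds the changed group, and read it against C3-C1 at the methylene end. At the transition state of the methyl member, C5-C2 and C3-C1 are about equally far along. Now the other diene: C3-C1 is further along than C5-C2 at the transition state of the methoxy member. How evenly do the two forming bonds change? The synchronicity at the transition state of the methyl member, 0.96, is larger than that at the transition state of the methoxy member, 0.75. Two further quantities can be set side by side. The two members are about the same in the mean share of their change in bond order that the two forming bonds have made and the charge on C3, all at the transition state. At the end of the step, the reaction energy in electronic energy between the separate, relaxed molecules of the two sides at ωB97M-V/def2-TZVP//B3LYP-D3(BJ)/def2-SVP in the gas phase for the methoxy member, -40.8 kcal/mol, is higher than that for the methyl member, -42.6 kcal/mol.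

Back at the transition state, look at the two carbons of the C5-C2 bond in turn. C5 holds the changed group. The charge on C5 at the transition state of the methoxy member, 0.13 e, is more positive than that at the transition state of the methyl member, -0.06 e. At the carbon it is bonding to, the charge on C2 at the transition state of the methoxy member, -0.23 e, is more negative than that at the transition state of the methyl member, -0.19 e.

Does the charge on C2 go along with the barrier in this pair?

In this pair the lower barrier in electronic energy above the separated molecules at ωB97M-V/def2-TZVP//B3LYP-D3(BJ)/def2-SVP in the gas phase goes with the more negative charge on C2 at the transition state.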